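`C[C@@:1](N)([CH:4]=O)[NH:9][CH:8]=O`

Four groups sit on C1 as drawn: a methyl group, an amino group, the formyl group whose carbon is C4, and the nitrogen N9, which carries one hydrogen and a second formyl group with C8 as its carbon; the reaction reads `C[C@@:1](N)([CH:4]=O)[NH:9][CH:8]=O>>[H]/[N:9]=[C:1](/C)N.O=[CH:8][CH:4]=O`.

The steps of one class all share one pattern of changing bonds between the same elements; in this step a carbon-carbon bond forms, a carbon-carbon bond breaks, a carbon-nitrogen bond breaks and a carbon-nitrogen single bond becomes a double bond; the members are steps that start from one molecule, taken from two public data sets and computed anew. The class takes in which changing bonds share an atom and leaves out all else in a structure; in size the members go up to 10 non-hydrogen atoms.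

The reactant, `C[C@@:1](N)([CH:4]=O)[NH:9][CH:8]=O`, is a single open-chain molecule built on the stereocentre C1, and it is an aldehyde at C4 and a formamide at N9. C4 and C8 each bear one hydrogen and one doubly bonded oxygen, and the chain between these two carbons runs through C1 and N9. Two bonds break, C1-C4 and N9-C8. C4-C8 forms, and C1-N9 rises to a double bond. At the saddle point the reacting atoms C1, C4, C8 and N9 form a ring of four atoms. The step ends in two separate molecules: glyoxal, `O=CC=O`, in which the new bond joins the two formyl carbons, and acetamidine, `[H]/[N:9]=[C:1](/C)N`, in which C1 bears the methyl group, the amino group and the double bond to N9, and N9 bears its one hydrogen.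

Both barriers are electronic energies in the gas phase, counted from the minimum at the reactant end of the path, on geometries from B3LYP-D3(BJ)/def2-SVP. At M06-2X/def2-TZVP this step's barrier is 70.1 kcal/mol, at ωB97M-V/def2-TZVP 70.4 kcal/mol: a move by +0.3 kcal/mol. The 162 steps of its class computed alike show -0.3 kcal/mol in the median for that change, eight of ten between -1.4 kcal/mol and +1.0 kcal/mol: this step lies inside that span. In the median the class hardly moves, by -0.3 kcal/mol: what matters is the allowance; for a next step computed alike expect the barrier at ωB97M-V/def2-TZVP within 1.3 kcal/mol of its barrier at M06-2X/def2-TZVP plus the class's median: it held in eight of ten or more of these steps. If nothing is added, this step's barrier at M06-2X/def2-TZVP is 0.3 kcal/mol off the one at ωB97M-V/def2-TZVP; with the median added the sum reads 69.8 kcal/mol and misses by 0.6 kcal/mol: within the allowance; here the barrier at M06-2X/def2-TZVP taken as it is lies nearer than the sum. This step is itself among the 162 steps counted.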